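I start with what the forecaster could see. It had the drawn structures, the list of bonds that change, the level and the medium. It had no number from the calculation.

I look at the same drawing. The reactant is `C1CC[CH:1]([CH2:2][O:9][CH:5]=[O:4])C1`. A five-membered carbon ring carries C1. C1 bears H1 and the methylene carbon C2. C2 is bound to O9, O9 to the formyl carbon C5, and C5 carries the carbonyl oxygen O4. The products are `[O:9]=[CH:5][OH:4]` and `[CH2:2]=[C:1]1CCCC1`. So I list what must happen. H1-O4 forms. H1-C1 breaks. C2-O9 breaks. C1-C2 rises to a double bond. O9-C5 rises to a double bond, and C5-O4 drops to a single bond. The reacting atoms O4, C5, O9, C2, C1 and H1 close a ring of six.

Now the forecast. The forecaster pictured all six atoms reorganising at once in a neutral molecule, and it expected no charged intermediate. The forecaster reasoned that the barrier should be costly, since two strong sigma bonds would break while the compensation from the new bond to oxygen and the new pi bond would be weaker. It thought two features would soften the cost. The forecaster argued that a hydrogen on a tertiary ring carbon would give a well substituted alkene. The forecaster mistakenly judged that a formate would accept the hydrogen somewhat better than an acetate would, when in fact a formate's carbonyl oxygen is the less basic of the two. It also expected the exocyclic alkene on the small ring to cost nothing extra. For the geometry, the forecaster expected the hydrogen to sit roughly midway between carbon and oxygen, with its bond to carbon clearly stretched and its distance to oxygen somewhat beyond a finished bond. The forecaster concluded that the transition state would be balanced between the two ends, and it called it central.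

I go to the geometry. I begin with the hydrogen. On the carbon side, the optimised structures have H1-C1 at 1.10 Å at the reactant end of the path and H1-C1 at 1.28 Å at the transition state. For this bond, the forecast of 1.36 Å for H1-C1 was 0.08 Å too long, which counts as a hit. I move to the oxygen side. There the saddle point has H1-O4 at 1.35 Å, and the path finishes with H1-O4 at 0.99 Å at the product end of the path. The blind forecast of 1.24 Å for H1-O4 at the transition state was 0.11 Å too short, which counts as a hit. The third bond is the one to the leaving oxygen. It goes from C2-O9 at 1.44 Å at the reactant end of the path to C2-O9 at 2.03 Å at the transition state.

What moves at the saddle point? The frequency analysis yields a single imaginary frequency of 1197i cm-1. Within that mode, of the stretching of the three forming and breaking bonds in the imaginary mode, H1-O4 makes up 51%. Next to it, of the stretching of the three forming and breaking bonds in the imaginary mode, H1-C1 makes up 48%, and of the stretching of the three forming and breaking bonds in the imaginary mode, C2-O9 makes up 2%.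

How far have the bonds come? One convention is needed here: by bond order is meant the Wiberg bond order in the IAO basis, by charge the IAO charge, at B3LYP-D3(BJ)/def2-SVP. On that measure, H1-O4 has made 43% of its change in bond order at the transition state. Likewise, H1-C1 has made 50% of its change in bond order, and C2-O9 has made 61% of its change in bond order. The average is the next thing I want: on average the three forming and breaking bonds stand at 51% of their change in bond order. Beside it stands a synchronicity of 0.91 at the transition state, and the path runs in one stage. On where the saddle point lies, the blind forecast that the transition state would be central holds: this is a central transition state.

Now the energy. I fix the convention: what follows is electronic energy at PBE0-D3(BJ)/def2-SVP on geometries from B3LYP-D3(BJ)/def2-SVP in the gas phase wherever nothing else is named, with each barrier counted from the minimum at the reactant end of the path. The two ends of the path are separated by a reaction energy of 12.0 kcal/mol in electronic energy between the minima at the two ends of the path at PBE0-D3(BJ)/def2-SVP//B3LYP-D3(BJ)/def2-SVP in the gas phase. I check a second functional on the climb, which gives a barrier in electronic energy above the minimum at the reactant end of the path at ωB97M-V/def2-TZVP//B3LYP-D3(BJ)/def2-SVP in the gas phase that comes to 53.3 kcal/mol. The climb I came for is a barrier in electronic energy above the minimum at the reactant end of the path at PBE0-D3(BJ)/def2-SVP//B3LYP-D3(BJ)/def2-SVP in the gas phase that comes to 50.6 kcal/mol. Against that number, the blind forecast of 42.0 kcal/mol for the barrier in electronic energy above the minimum at the reactant end of the path at PBE0-D3(BJ)/def2-SVP//B3LYP-D3(BJ)/def2-SVP in the gas phase was 8.6 kcal/mol too low.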